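`Cl[C:5]([CH:6]=[CH2:1])=[CH2:4].FC[CH:7]=[O:9]`

Chlorine sits on C5, an inner carbon of the diene `[CH2:1]=[CH:6][C:5](=[CH2:4])Cl`, and its neighbour C6 carries a hydrogen. The aldehyde `[O:9]=[CH:7]CF` has a fluoromethyl group on C7, the carbonyl carbon, and O9 is the carbonyl oxygen. The diene ends, C1 and C4, are plain methylene ends. The whole step as drawn: `Cl[C:5]([CH:6]=[CH2:1])=[CH2:4].FC[CH:7]=[O:9]>>FC[C@@H:7]1[CH2:4][C:5](Cl)=[CH:6][CH2:1][O:9]1`.

As drawn, from left to right, this step is a hetero-Diels-Alder reaction of a diene with a heterodienophile.

Two bonds form, C4-C7 and C1-O9. C7-O9 drops to a single bond. C4-C5 and C6-C1 each drop to a single bond, and C5-C6 rises to a double bond. The product `FC[C@@H:7]1[CH2:4][C:5](Cl)=[CH:6][CH2:1][O:9]1` is a six-membered ring with O9 in it and chlorine on C5. The reacting atoms form a ring of six at the transition state, on the exo path.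

How high should the barrier be? The forecaster reasoned that a carbonyl partner was a poor one for a simple diene because its pi bond was strong and the orbital match weak. The forecaster thought the fluoromethyl group should help somewhat by making C7 more electrophilic. It judged that the chlorine would do little to activate the diene. For the energy of the whole step, the forecaster reasoned that three pi bonds would be traded for two sigma bonds plus a new carbon-carbon pi bond. It reasoned that the strong carbonyl pi bond would make the energy release weaker than in an all-carbon case.

Now the calculation. Unless something else is named, barriers are counted from the separated molecules and given in electronic energy, in the gas phase, at ωB97M-V/def2-TZVP//B3LYP-D3(BJ)/def2-SVP. The saddle point comes out with a 22.9 kcal/mol barrier above the separated molecules, in electronic energy at ωB97M-V/def2-TZVP//B3LYP-D3(BJ)/def2-SVP in the gas phase. The blind forecast of 31.0 kcal/mol for the barrier in electronic energy above the separated molecules at ωB97M-V/def2-TZVP//B3LYP-D3(BJ)/def2-SVP in the gas phase turned out 8.1 kcal/mol too high.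

Same saddle point, other kinds of energy. Zero-point energy comes first, with a 25.2 kcal/mol barrier above the separated molecules, in electronic energy with zero-point energy at ωB97M-V/def2-TZVP//B3LYP-D3(BJ)/def2-SVP in the gas phase. Next in line is enthalpy, with a 24.2 kcal/mol barrier above the separated molecules, in enthalpy at ωB97M-V/def2-TZVP//B3LYP-D3(BJ)/def2-SVP in the gas phase. Free energy brings a 38.1 kcal/mol barrier above the separated molecules, in free energy (harmonic, 1 atm) at ωB97M-V/def2-TZVP//B3LYP-D3(BJ)/def2-SVP in the gas phase. Treating the low modes after Grimme gives a 38.5 kcal/mol barrier above the separated molecules, in free energy (low modes after Grimme, 1 atm) at ωB97M-V/def2-TZVP//B3LYP-D3(BJ)/def2-SVP in the gas phase.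

The standard state of a free energy for dissolved molecules fixes a reference concentration for each species, in place of a reference pressure. Moving to that standard state, the harmonic treatment has a 36.2 kcal/mol barrier above the separated molecules, in free energy (harmonic, 1 M) at ωB97M-V/def2-TZVP//B3LYP-D3(BJ)/def2-SVP in the gas phase. Keeping the Grimme treatment there, the calculation arrives at a 36.6 kcal/mol barrier above the separated molecules, in free energy (low modes after Grimme, 1 M) at ωB97M-V/def2-TZVP//B3LYP-D3(BJ)/def2-SVP in the gas phase.

Last, where the step leads. The path closes with a reaction energy that comes to -29.3 kcal/mol between the minima at the two ends of the path, in electronic energy at ωB97M-V/def2-TZVP//B3LYP-D3(BJ)/def2-SVP in the gas phase. The geometry method has a reaction energy that comes to -27.7 kcal/mol between the minima at the two ends of the path, in electronic energy at B3LYP-D3(BJ)/def2-SVP in the gas phase. The separated sides show a reaction energy that comes to -30.8 kcal/mol between the separate, relaxed molecules of the two sides, in electronic energy at ωB97M-V/def2-TZVP//B3LYP-D3(BJ)/def2-SVP in the gas phase. The blind forecast of -21.0 kcal/mol for the reaction energy in electronic energy between the separate, relaxed molecules of the two sides at ωB97M-V/def2-TZVP//B3LYP-D3(BJ)/def2-SVP in the gas phase turned out 9.8 kcal/mol too high.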